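Bonds to make and break in `[BH3-:5][NH3+:7].C[C@@H](Br)[CH:4]=[O:6]>>[BH2:5][NH2:7].C[C@@H](Br)[CH2:4][OH:6]`: H7-O6 and H5-C4 form, H7-N7 and B5-H5 break. As drawn, from left to right, this step is a transfer of two hydrogens from an amine borane to a carbonyl group. On the left, `[BH3-:5][NH3+:7]` is the amine borane: B5 and N7 are bonded to each other, each with three hydrogens, B5 formally negative and N7 formally positive. Its partner `C[C@@H](Br)[CH:4]=[O:6]` is an aldehyde: C4 carries one hydrogen, a double bond to O6, and a bond to a stereocentre bearing bromine and a methyl group. On the right, `[BH2:5][NH2:7]` has B5 and N7 with two hydrogens each and no formal charges. The other product, `C[C@@H](Br)[CH2:4][OH:6]`, is an alcohol. H7 passes from N7 to O6, which ends up as a hydroxyl oxygen. H5 passes from B5 to C4, which then carries two hydrogens. C4-O6 drops to a single bond. A reaction energy is the difference between the separate, relaxed molecules of the two sides; the two levels differ in how the energy is computed, not in the structures: the geometries are those of B3LYP-D3(BJ)/def2-SVP; the energies are electronic, in the gas phase. From M06-2X/def2-TZVP to ωB97M-V/def2-TZVP this step's reaction energy goes from -29.3 kcal/mol to -26.8 kcal/mol, a shift of +2.5 kcal/mol. For this class (296 counted steps), the shift has a median of +2.3 kcal/mol, eight of ten from +2.0 kcal/mol to +2.7 kcal/mol; this step is among those counted and lies inside that span. With a further step of this class in hand, add 2.3 kcal/mol to the value at M06-2X/def2-TZVP, and the result estimates that step's reaction energy at ωB97M-V/def2-TZVP, with a margin of 0.4 kcal/mol, as far as that span reaches from the median; that margin is on the change of level alone. On this step: -29.3 kcal/mol plus 2.3 kcal/mol gives -27.0 kcal/mol; at ωB97M-V/def2-TZVP the calculation gives -26.8 kcal/mol; the two values lie 0.2 kcal/mol apart, inside the margin.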